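On seeing `N#[C:3][CH2:9][NH:5][N:6]=O` and its two fragments `[NH:5]=[CH2:9]` and `N#[C:3][N:6]=O`, the forecaster thought of a cyano group that wanders. The drawn structures say what must happen. The cyano carbon C3 is bonded to the methylene carbon C9, and C9 is bonded to N5, which carries the nitroso nitrogen N6. In the products C3 sits on N6. The bond N6-C3 forms, C9-C3 breaks, N5-N6 breaks, and C9-N5 rises to a double bond. The four atoms C3, C9, N5 and N6 make up a ring of four atoms at the transition state.

How costly should such a shift be? The forecaster reasoned that a four-centre shift is costly because the migrating group is bonded weakly to both ends while the chain bends. It thought that a cyano group migrates well, since its pi system could take up some negative charge on the way. The lone pair on N5 was expected to push into the growing double bond as the bond from C9 to the cyano carbon weakens. The forecaster judged the nitroso nitrogen electrophilic enough to receive the carbon, and it thought that the bond between the two nitrogen atoms should break readily. These features were expected to ease the climb, while the four-centre geometry should still keep it demanding.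

What should the saddle point look like? The forecaster pictured the migrating carbon about midway between the atom that it leaves and the atom that it joins. The breaking bond to C9 should then be stretched from its single-bond value, and the forming bond to N6 should be of like length. The forecaster assumed that breaking and making run nearly in parallel and that the overall energy change is small, so it expected a central transition state.

Now the optimised structures, starting with the bond that lets the cyano group go. The path starts with C9-C3 at 1.46 Å at the reactant end of the path, and the saddle point has C9-C3 at 2.06 Å at the transition state. The forecast of 2.05 Å for C9-C3 came out 0.01 Å too short, which counts as a hit.

Where is the cyano carbon with respect to its new partner? The same structure shows N6-C3 at 1.91 Å, and the path ends with N6-C3 at 1.41 Å at the product end of the path. On this distance, the blind forecast of 2.00 Å for N6-C3 at the transition state came out 0.09 Å too long, which counts as a hit.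

The third bond of the ring was given no length by the forecaster. The calculation starts from N5-N6 at 1.34 Å at the reactant end of the path and reaches N5-N6 at 1.99 Å at the transition state. The saddle point is marked by a single imaginary frequency of 418i cm-1, and of the stretching of the three forming and breaking bonds in the imaginary mode, C9-C3 makes up 74%.

How high is the climb? A word on conventions comes before the answer: energies are given in electronic energy at ωB97M-V/def2-TZVP//B3LYP-D3(BJ)/def2-SVP in the gas phase, unless something else is named, and a barrier is counted from the minimum at the reactant end of the path. The fragmentation has a reaction energy in electronic energy between the minima at the two ends of the path at ωB97M-V/def2-TZVP//B3LYP-D3(BJ)/def2-SVP in the gas phase that comes to 42.8 kcal/mol. At this level, the overall energy change is larger than the forecaster assumed. Two other functionals on the same geometries yield a 67.7 kcal/mol barrier in electronic energy above the minimum at the reactant end of the path at B3LYP-D3(BJ)/def2-SVP in the gas phase and a 70.8 kcal/mol barrier in electronic energy above the minimum at the reactant end of the path at M06-2X/def2-TZVP//B3LYP-D3(BJ)/def2-SVP in the gas phase. At the reference level the result is a 69.8 kcal/mol barrier in electronic energy above the minimum at the reactant end of the path at ωB97M-V/def2-TZVP//B3LYP-D3(BJ)/def2-SVP in the gas phase. The blind forecast of 46.0 kcal/mol for the barrier in electronic energy above the minimum at the reactant end of the path at ωB97M-V/def2-TZVP//B3LYP-D3(BJ)/def2-SVP in the gas phase came out 23.8 kcal/mol too low.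

How far have the bonds come at the top? Here bond orders are Wiberg bond orders in the IAO basis and charges are IAO charges, at B3LYP-D3(BJ)/def2-SVP. Counted in this way, N6-C3 has made 45% of its change in bond order at the transition state, while C9-C3 has made 66% of its change in bond order. For the bond between the nitrogen atoms, N5-N6 has made 71% of its change in bond order. By this measure, breaking runs further ahead of making than the forecaster assumed. Over the ring, the three forming and breaking bonds have made 61% of their change in bond order on average. As to where the saddle point lies on the path, the blind forecast that the transition state would be central does not hold: the saddle point is late.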